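Which bonds have to be broken and made, and between which labelled atoms, when `O=[S@:4]1[O:3][CH2:5][CH:9]=[CH:8][C@@H:6]1c1ccccn1>>O=[S:4]=[O:3].c1ccc(/[CH:6]=[CH:8]/[CH:9]=[CH2:5])nc1` is read from left to right?

The step drawn here, read from left to right, is a retro-hetero-Diels-Alder loss of sulfur dioxide from a sultine to a diene.

C6-S4 and C5-O3 are the two bonds that break, and no bond on the product side joins a new pair of atoms. The reactant `O=[S@:4]1[O:3][CH2:5][CH:9]=[CH:8][C@@H:6]1c1ccccn1` is a six-membered ring of S4, O3, C5, C9, C8 and C6. S4 is a stereocentre, singly bonded to O3 and C6, and it carries a doubly bonded oxygen outside the ring. C5 is a methylene carbon between O3 and C9, and the ring's double bond joins C9 and C8. C6 is a stereocentre with one hydrogen and a pyridine ring, attached through the ring carbon next to the pyridine nitrogen. The product side has two separate molecules. One is sulfur dioxide, `O=[S:4]=[O:3]`, in which S4 holds O3 and the other oxygen; O3-S4 rises to a double bond. The other is the open-chain diene `[CH2:5]=[CH:9]/[CH:8]=[CH:6]/c1ccccn1`, with the chain C6, C8, C9, C5, the pyridine ring on C6 and a methylene end at C5. C6-C8 rises to a double bond, drawn trans, C9-C5 rises to a double bond, and C8-C9 drops to a single bond.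

Both levels are run on one set of geometries, from B3LYP-D3(BJ)/def2-SVP; by reaction energy is meant the difference between the separate, relaxed molecules of the two sides; all energies are electronic energies in the gas phase. From B3LYP-D3(BJ)/def2-SVP to ωB97M-V/def2-TZVP this step's reaction energy goes from 10.7 kcal/mol to 5.8 kcal/mol; the shift is -4.9 kcal/mol. Among the 326 steps counted for this class, the median shift is -5.8 kcal/mol, with eight of ten between -6.9 kcal/mol and -4.1 kcal/mol; this step, one of those counted, lies inside that span. For a further step in this class, the estimate of the reaction energy at ωB97M-V/def2-TZVP is the value at B3LYP-D3(BJ)/def2-SVP less 5.8 kcal/mol; the margin is 1.7 kcal/mol, as far as that span reaches from the median; that margin is on the change of level alone. On this step: 10.7 kcal/mol less 5.8 kcal/mol gives 4.9 kcal/mol, where ωB97M-V/def2-TZVP gives 5.8 kcal/mol; the difference, 0.9 kcal/mol, is inside the margin.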